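On seeing the two structures, the forecaster thought of a double hydrogen transfer through one cyclic arrangement. The molecules are `OCO` and `[H]/N=N/N=C`, and the labelled reaction is `O[CH2:7][OH:2].[H]/[N:1]=[N:5]/[N:3]=[CH2:10]>>[H]/[O+]=[CH:7]\[O-:2].[NH2:1]/[N:5]=[NH+:3]/[CH2-:10]`. As drawn, C7-H7 breaks and O2-H2 breaks, while H7-N3 forms and H2-N1 forms. Both products carry formal charges of opposite sign within one molecule.

The forecaster reasoned that such charge-separated products should lie high in energy. It reasoned that a climb of that kind would put the transition state late. The forecaster expected C7-H7 to be stretched a good way there, and it expected H7-N3 to be fairly short already. Moving a hydrogen from carbon to an imine nitrogen was thought to be costly in itself, and the forecaster argued that poorly stabilised products would add to the barrier.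

What has to be known before any of this can be weighed? To begin with, who is who: partner A is `[H]/[N:1]=[N:5]/[N:3]=[CH2:10]`, which bears N1, N3, N5 and C10, and partner B is `O[CH2:7][OH:2]`, which bears O2, C7, H7 and H2.

Next, where do the moving hydrogens stand at the saddle point? Take the hydrogen that leaves carbon. The optimised reactant has C7-H7 at 1.11 Å at the reactant end of the path, and further on it shows C7-H7 at 1.36 Å at the transition state. On that stretch, the forecast of 1.40 Å for C7-H7 came out 0.04 Å too long, which counts as a hit.

How close has the same hydrogen come to its nitrogen? The computed geometry has H7-N3 at 1.43 Å, against H7-N3 at 1.03 Å at the product end of the path. The blind forecast of 1.25 Å for H7-N3 at the transition state came out 0.18 Å too short.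

And the hydroxyl hydrogen? For it the saddle point shows O2-H2 at 1.48 Å and H2-N1 at 1.10 Å.

Lengths alone do not say how far a bond has changed, so a second yardstick is needed. A word on terms: by bond order is meant the Wiberg bond order in the IAO basis, by charge the IAO charge, at B3LYP-D3(BJ)/def2-SVP. On that yardstick, C7-H7 has made 49% of its change in bond order at the transition state, and H7-N3 has made 41% of its change in bond order. For the other hydrogen, O2-H2 has made 76% of its change in bond order, and H2-N1 has made 75% of its change in bond order. Over the whole set, the four forming and breaking bonds have made 60% of their change in bond order on average. As to the position of the saddle point, the blind forecast that the transition state would be late holds: the transition state is late.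

Which partner pays for reaching this shape? That question needs energies, and energies need a convention: what follows is electronic energy at M06-2X/def2-TZVP on geometries from B3LYP-D3(BJ)/def2-SVP in the gas phase wherever nothing else is named, with each barrier counted from the separated molecules. In the calculation, the electronic distortion energy of partner B at B3LYP-D3(BJ)/def2-SVP in the gas phase, 91.9 kcal/mol, is larger than that of partner A, 10.6 kcal/mol. Set against these costs is an electronic interaction energy of -76.8 kcal/mol between the two distorted partners at the transition state at B3LYP-D3(BJ)/def2-SVP in the gas phase.

What do the two sides of the reaction differ by? The relaxed molecules show a reaction energy of -0.1 kcal/mol in electronic energy between the separate, relaxed molecules of the two sides at M06-2X/def2-TZVP//B3LYP-D3(BJ)/def2-SVP in the gas phase. At this level, the separate products lie lower in energy than the forecaster expected.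

How high, finally, is the barrier itself? One answer of the calculation is a barrier in electronic energy above the separated molecules at B3LYP-D3(BJ)/def2-SVP in the gas phase that comes to 25.7 kcal/mol. Beside it stands a barrier in electronic energy above the separated molecules at M06-2X/def2-TZVP//B3LYP-D3(BJ)/def2-SVP in the gas phase that comes to 45.1 kcal/mol. For the height, the blind forecast of 36.0 kcal/mol for the barrier in electronic energy above the separated molecules at M06-2X/def2-TZVP//B3LYP-D3(BJ)/def2-SVP in the gas phase came out 9.1 kcal/mol too low.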